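`CC[N+:9](=[CH2:6])[O-:3].N#C/[CH:4]=[CH:7]/C#N>>CC[N:9]1[CH2:6][C@H:4](C#N)[C@@H:7](C#N)[O:3]1`

`c1ccc([N+:9](=[CH2:6])[O-:3])cc1.N#C/[CH:4]=[CH:7]/C#N>>N#C[C@H:4]1[CH2:6][N:9](c2ccccc2)[O:3][C@@H:7]1C#N`

Taken from left to right as drawn, the one reaction is a 1,3-dipolar cycloaddition of a nitrone to an alkene and so is the other.

Both members start from one and the same alkene, in which C4 and C7 are joined by a double bond and each carries a cyano group. Beside it on the left-hand side of each reaction stands a nitrone: C6 is a methylene end double-bonded to N9, N9 bears a positive formal charge, and O3, bonded to N9, bears a negative one. The right-hand side of each reaction is a single molecule with no formal charges, a five-membered ring that runs N9, C6, C4, C7, O3 and back to N9. Two bonds are new there: C6-C4 forms, and O3-C7 forms. The double bonds of the left-hand side are gone: C6-N9 drops to a single bond, and C4-C7 drops to a single bond. C4 and C7 are drawn as stereocentres on the right-hand side, each with its cyano group. The one group changed is the group on N9, an ethyl group in the ethyl member and a phenyl group in the phenyl member. On both sides of each reaction it sits directly on N9, an atom of the bond C6-N9, which changes. It stands next to C6 and O3, the atoms that gain the new bonds, and further off from C4 and C7.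

Structures are not part of the comparison: reactants and products are those of B3LYP-D3(BJ)/def2-SVP, and so are the harmonic frequencies; both reaction energies are defined alike: the difference between the separate, relaxed molecules of the two sides, with the left-hand side subtracted; the level B3LYP-D3(BJ)/def2-SVP and the gas phase are common to the four reaction energies; reaction energies are ranked with their signs, the more negative being the lower, and not ranked at 1.0 kcal/mol or less apart; in the free energies the temperature is 298.15 K and each molecule is an ideal gas at 1 atm; both reactions join two molecules into one; the entropy lost with the free motion of two molecules enters only the free energy, with a plus sign.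

The reaction energies in electronic energy are -25.7 kcal/mol (the ethyl member) and -29.5 kcal/mol (the phenyl member): a difference of 3.8 kcal/mol, and the phenyl member lies lower.

In free energy the reaction energy of the ethyl member is -9.0 kcal/mol and that of the phenyl member -12.7 kcal/mol; the two differ by 3.7 kcal/mol, with the phenyl member the lower.

On paper, the phenyl member's reaction forwards and the ethyl member's backwards add up to an exchange, whose energy is the phenyl member's reaction energy less the ethyl member's.

As the kind of energy changes, the ethyl member's reaction energy shifts by +16.7 kcal/mol, the phenyl member's by +16.8 kcal/mol: the difference goes from -3.8 kcal/mol to -3.7 kcal/mol, a change of 0.1 kcal/mol.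

The count for this class covers 286 pairs built from 353 reactions: one reaction energy shifts by 17.5 kcal/mol and a pair's difference by 0.5 kcal/mol (median sizes); in eight pairs out of ten the difference changes by 1.0 kcal/mol at most; for the 195 pairs that can be ranked in electronic energy, the ranking in free energy is the same in 174, reversed in none and too close to call in 21; that count includes this pair.

For a pair of the class that was not counted, carry the difference in electronic energy over unchanged; eight times out of ten the difference in free energy lies within 1.0 kcal/mol of that; the lower member stays the lower in 174 of 195 pairs that can be ranked; single reaction energies are shifted at least twice as much, 17.5 kcal/mol against 0.5 kcal/mol in the median; what is measured is the change of the kind of energy, not the error of the harmonic treatment.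

Carried over unchanged, this pair's difference would be off by 0.1 kcal/mol, within the 1.0 kcal/mol allowed; and the phenyl member keeps the lower reaction energy from electronic energy to free energy.

How often such an estimate holds was counted on some computed cases of the class; for further cases it may hold less often.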